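`CCO[C:9]1=[CH:5][C@@H:4](c2ccccc2)[S:2](=O)(=O)[CH2:3]1`

The bonds C4-S2 and C3-S2 have to break in `CCO[C:9]1=[CH:5][C@@H:4](c2ccccc2)[S:2](=O)(=O)[CH2:3]1>>CCO[C:9](/[CH:5]=[CH:4]\c1ccccc1)=[CH2:3].O=[S:2]=O`, and no bond forms between atoms that were apart. The reactant is a five-membered ring of C9, C5, C4, S2 and C3. C9 bears the ethoxy group, C4 bears the phenyl group, and S2 carries two oxygen atoms. The step drawn here, read from left to right, is a cheletropic loss of sulfur dioxide from a 3-sulfolene to a diene. Once S2 has left the ring, the four carbon atoms C3, C9, C5 and C4 remain as an open chain. C4-C5 rises to a double bond, C9-C3 rises to a double bond, and C5-C9 drops to a single bond. The sulfur departs with both of its oxygen atoms as `O=S=O`, and the carbon chain remains as the diene `C=C(/C=C\c1ccccc1)OCC`.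

The saddle point and the minima on both sides were optimised at B3LYP-D3(BJ)/def2-SVP in the gas phase. Every other level named below is a single point on those geometries. Two questions stand open. How high is the saddle point above the reactant at the level of the optimisation? And what barrier does the same saddle point carry at each of the other levels? Unless something else is named, an energy here is an electronic energy at B3LYP-D3(BJ)/def2-SVP in the gas phase, and a barrier is counted from the reactant at its lowest located minimum. The optimised saddle point carries an 18.3 kcal/mol barrier in electronic energy above the reactant at its lowest located minimum at B3LYP-D3(BJ)/def2-SVP in the gas phase. The first single point gives a 20.8 kcal/mol barrier in electronic energy above the reactant at its lowest located minimum at B3LYP/def2-SVP//B3LYP-D3(BJ)/def2-SVP in the gas phase. The second has a 27.8 kcal/mol barrier in electronic energy above the reactant at its lowest located minimum at ωB97X-D/def2-SVP//B3LYP-D3(BJ)/def2-SVP in the gas phase. The third comes out with a 34.1 kcal/mol barrier in electronic energy above the reactant at its lowest located minimum at ωB97X-D/def2-TZVP//B3LYP-D3(BJ)/def2-SVP in the gas phase.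

Now the reaction energies. What separates the two ends of the step, with the ring on one side and the diene and sulfur dioxide on the other? The calculation arrives at a reaction energy in electronic energy between the separate, relaxed molecules of the two sides at B3LYP-D3(BJ)/def2-SVP in the gas phase that comes to 9.4 kcal/mol. The first single point has a reaction energy in electronic energy between the separate, relaxed molecules of the two sides at B3LYP/def2-SVP//B3LYP-D3(BJ)/def2-SVP in the gas phase that comes to 2.1 kcal/mol. The second gives a reaction energy in electronic energy between the separate, relaxed molecules of the two sides at ωB97X-D/def2-SVP//B3LYP-D3(BJ)/def2-SVP in the gas phase that comes to 13.5 kcal/mol. The third ends the series with a reaction energy in electronic energy between the separate, relaxed molecules of the two sides at ωB97X-D/def2-TZVP//B3LYP-D3(BJ)/def2-SVP in the gas phase that comes to 18.1 kcal/mol.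

How far does each single point stand from the barrier of the optimisation level? The levels keep the same order as before. For the first of them, set against B3LYP-D3(BJ)/def2-SVP, B3LYP/def2-SVP//B3LYP-D3(BJ)/def2-SVP raises the barrier, counted from the reactant at its lowest located minimum, by 2.5 kcal/mol, both in electronic energy in the gas phase. For the second, set against B3LYP-D3(BJ)/def2-SVP, ωB97X-D/def2-SVP//B3LYP-D3(BJ)/def2-SVP raises the barrier, counted from the reactant at its lowest located minimum, by 9.6 kcal/mol, both in electronic energy in the gas phase. For the third, set against B3LYP-D3(BJ)/def2-SVP, ωB97X-D/def2-TZVP//B3LYP-D3(BJ)/def2-SVP raises the barrier, counted from the reactant at its lowest located minimum, by 15.8 kcal/mol, both in electronic energy in the gas phase.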